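Bonds to make and break, on the labels of `C[CH:2]([OH:3])[NH:4][C:9](=O)O>>[H]/[N:4]=[CH:2]\C.O=[C:9](O)[OH:3]`: C9-O3 to make, N4-C9 and C2-O3 to break. Its class: steps of two public data sets, computed anew, in which bonds between the same elements form, break and change their order in the same pattern.

The reactant is one neutral molecule, a carbamic acid with a substituent on its nitrogen, and no atom carries a formal charge. C9 is the acid carbon: it bears a carbonyl oxygen, a hydroxyl group and N4. N4 bears one hydrogen and links C9 to C2. C2 bears a methyl group, one hydrogen, the hydroxyl oxygen O3 and N4, which makes four different groups on that carbon, with no configuration drawn. O3 has its own hydrogen, and the labelled structures keep it there; N4 keeps its hydrogen as well, so no hydrogen changes atoms in this step. The methyl group and the hydrogen on C2 stay in place, as do the carbonyl oxygen and the hydroxyl group on C9. None of their bonds is among those that change.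

O3 leaves C2 and goes over to C9, and C9 parts from N4. C2-N4 rises to a double bond. At the saddle point the reacting atoms C2, O3, C9 and N4 form a ring of four atoms. One molecule goes in and two come out. The first is an imine, whose new feature is the double bond between C2 and N4. The second is carbonic acid, where C9 now bears O3 in the place that N4 held, giving that carbon three oxygens.

The geometries come from B3LYP-D3(BJ)/def2-SVP; the barriers, electronic energies in the gas phase, count from the minimum at the reactant end of the path. The barrier of this step: 69.0 kcal/mol at B3LYP/def2-SVP; 68.5 kcal/mol at B3LYP-D3(BJ)/def2-SVP; the move, -0.5 kcal/mol. Eight of ten of the 143 steps of its class computed alike show a move between -1.0 kcal/mol and +0.3 kcal/mol, with a median of -0.3 kcal/mol: this step lies inside that span. The class's median move, -0.3 kcal/mol, is small: what counts on a next step of this class computed alike is the allowance: the barrier at B3LYP/def2-SVP with the median added came within 0.7 kcal/mol of the barrier at B3LYP-D3(BJ)/def2-SVP in eight of ten or more of these steps. This step's own sum, 68.7 kcal/mol, misses its barrier at B3LYP-D3(BJ)/def2-SVP by 0.2 kcal/mol: within the allowance; with nothing added the two barriers lie 0.5 kcal/mol apart; this step is itself among the 143 steps counted.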